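Look at the reaction as drawn: `CS[CH:9]=[C:3]=O.CS[CH:5]=[C:1]=O>>CS[C@@H:9]1[C:3](=O)[C@H:5](SC)[C:1]1=O`. The step drawn here, read from left to right, is a [2+2] cycloaddition of two ketenes to a cyclobutane-1,3-dione. Which bonds have to be made? Two bonds form, C9-C1 and C3-C5, each joining the sulfur-bearing carbon of one molecule to the carbonyl carbon of the other. And which have to go? No bond breaks outright in the drawing: C9-C3 drops to a single bond, and C5-C1 drops to a single bond. What are you starting from? Two copies of one molecule, a ketene with a methylthio group on its end carbon. In the left copy, C9 carries that group and one hydrogen, and C3 carries a doubly bonded oxygen. In the right copy, C5 carries the methylthio group and one hydrogen, and C1 carries the doubly bonded oxygen. What do you end up with? One molecule built on a four-membered ring of carbon atoms. Going round it, you meet C9, C3, C5 and C1. C3 and C1 are carbonyl carbons, across the ring from each other. C9 and C5, also across the ring from each other, each bear a methylthio group and one hydrogen, and both are stereocentres as drawn. All energies are electronic energies in the gas phase; the two levels differ in how the energy is computed, not in the structures: the geometries are those of B3LYP-D3(BJ)/def2-SVP; a reaction energy is the difference between the separate, relaxed molecules of the two sides. This step's reaction energy reads -18.0 kcal/mol at B3LYP/def2-SVP and -26.1 kcal/mol at B3LYP-D3(BJ)/def2-SVP: the reaction energy shifts by -8.1 kcal/mol. For this class (52 counted steps), the median shift is -7.3 kcal/mol and eight of ten fall between -7.9 kcal/mol and -5.2 kcal/mol; this step is among those counted and lies under that span. With a further step of this class in hand, its reaction energy at B3LYP/def2-SVP less 7.3 kcal/mol stands for the one at B3LYP-D3(BJ)/def2-SVP, give or take 2.1 kcal/mol, that span's farthest reach from its median; what the margin covers is the shift's spread among the counted steps, not the error of either level. For this step the rule yields -18.0 kcal/mol less 7.3 kcal/mol, that is -25.3 kcal/mol; the calculation at B3LYP-D3(BJ)/def2-SVP has -26.1 kcal/mol, 0.8 kcal/mol away, inside the margin; a step beyond the span's end nearer the median can still lie inside the margin, which is the span's longer side.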